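What barrier does the step `CC(=O)OC[C:6]#[N+:5][CH-:1][C:4](C)=[CH2:9]>>CC(=O)OC[C:6]1=[N:5][CH:1]=[C:4](C)[CH2:9]1` have at each level of theory, and how large is the shift at each level against the level at which the geometry was found?

C6-C9 is the new bond that has to be made, and no bond is broken. C1-C4 rises to a double bond, and C4-C9 drops to a single bond. The carbon-nitrogen triple bond of the reactant appears as a carbon-nitrogen double bond in the product.

Read along the chain of the reactant, C6 is bonded to N5, N5 to C1, C1 to C4 and C4 to C9, so C6 and C9 are its two ends and joining them closes a ring. C9 is the methylene end of the chain. C4 carries the methyl group, and C6 carries the side chain with the ester group. The reactant has a positive formal charge on N5 and a negative formal charge on C1, and the product has no formal charges. The product is a five-membered ring with one nitrogen atom.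

The step drawn here, read from left to right, is a 1,5-electrocyclisation of a C-vinyl nitrile ylide.

The saddle point and the minima on both sides were optimised at B3LYP-D3(BJ)/def2-SVP, and each further level is a single point on those geometries. How high is the barrier of this step, what is its reaction energy, and what does each further level give for these two quantities?

Energies are given in electronic energy at B3LYP-D3(BJ)/def2-SVP in the gas phase, unless something else is named, and a barrier is counted from the reactant at its lowest located minimum. The calculation gives a barrier in electronic energy above the reactant at its lowest located minimum at B3LYP-D3(BJ)/def2-SVP in the gas phase that comes to 13.6 kcal/mol. For the whole step it finds a -38.9 kcal/mol reaction energy in electronic energy between the reactant and the product, each at its lowest located minimum at B3LYP-D3(BJ)/def2-SVP in the gas phase.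

Three single points remain. M06-2X/6-311+G(d,p) comes first, then M06-2X/def2-TZVP, which keeps the functional of the first and has another basis set, and then ωB97X-D/def2-TZVP, which keeps the basis set of the second and has another functional.

What does the first of these give for the saddle point? Its single points yield a barrier in electronic energy above the reactant at its lowest located minimum at M06-2X/6-311+G(d,p)//B3LYP-D3(BJ)/def2-SVP in the gas phase that comes to 14.5 kcal/mol. The whole step comes out with a -44.3 kcal/mol reaction energy in electronic energy between the reactant and the product, each at its lowest located minimum at M06-2X/6-311+G(d,p)//B3LYP-D3(BJ)/def2-SVP in the gas phase. Set against B3LYP-D3(BJ)/def2-SVP, M06-2X/6-311+G(d,p)//B3LYP-D3(BJ)/def2-SVP moves the barrier, counted from the reactant at its lowest located minimum, by 0.9 kcal/mol, which counts as about the same, both in electronic energy in the gas phase.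

And with the second basis set? The computed energies now yield a barrier in electronic energy above the reactant at its lowest located minimum at M06-2X/def2-TZVP//B3LYP-D3(BJ)/def2-SVP in the gas phase that comes to 15.3 kcal/mol. For the whole step there is a -43.1 kcal/mol reaction energy in electronic energy between the reactant and the product, each at its lowest located minimum at M06-2X/def2-TZVP//B3LYP-D3(BJ)/def2-SVP in the gas phase. Set against B3LYP-D3(BJ)/def2-SVP, M06-2X/def2-TZVP//B3LYP-D3(BJ)/def2-SVP raises the barrier, counted from the reactant at its lowest located minimum, by 1.7 kcal/mol, both in electronic energy in the gas phase.

What remains is the third single point, with its other functional. Here the saddle point stands at a barrier in electronic energy above the reactant at its lowest located minimum at ωB97X-D/def2-TZVP//B3LYP-D3(BJ)/def2-SVP in the gas phase that comes to 13.7 kcal/mol. The whole step has a -45.1 kcal/mol reaction energy in electronic energy between the reactant and the product, each at its lowest located minimum at ωB97X-D/def2-TZVP//B3LYP-D3(BJ)/def2-SVP in the gas phase. Set against B3LYP-D3(BJ)/def2-SVP, ωB97X-D/def2-TZVP//B3LYP-D3(BJ)/def2-SVP moves the barrier, counted from the reactant at its lowest located minimum, by 0.1 kcal/mol, which counts as about the same, both in electronic energy in the gas phase.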